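`C/[N:3]=[CH:1]/[C:9](C1CCC1)=[C:6](C)[CH3:4]>>C[NH:3]/[CH:1]=[C:9](/C1CCC1)[C:6](C)=[CH2:4]`

`C/[N:3]=[CH:1]/[C:9](Cl)=[C:6](C)[CH3:4]>>C[NH:3]/[CH:1]=[C:9](/Cl)[C:6](C)=[CH2:4]`

The pair shown is made of two reactions of a single class: each time, from left to right as drawn, a [1,5] sigmatropic shift of hydrogen from a methyl group, cis to the imine carbon and facing the lone pair of nitrogen, to the nitrogen of a 1-azadiene, giving a dienamine.

The cyclobutyl member and the chloro member share one chain of reacting atoms, N3, C1, C9, C6 and C4, and the hydrogen H4. On the left-hand side of each reaction stands an azadiene, with its double bonds at C1-N3 and C6-C9, and with H4 on the methyl carbon C4, which is attached to C6. On the right-hand side stands a dienamine, in which C4 is a methylene end. The H4-N3 bond forms and the H4-C4 bond breaks. C4-C6 and C9-C1 each rise to a double bond, while C6-C9 and C1-N3 each drop to a single bond. The one group that is changed is the substituent on C9: a four-membered carbon ring, joined through one of its ring carbons, in the cyclobutyl member, and a chlorine atom in the chloro member. On each side this group stands directly on C9, an atom of the changing bonds C6-C9 and C9-C1, and two bonds from each of C4 and N3, the atoms that exchange H4. The other three ring carbons of the cyclobutyl group lie further off.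

Structures are not part of the comparison: reactants and products are the gas-phase ones in both media; the reaction energies compared are electronic ones, from the single level B3LYP-D3(BJ)/def2-SVP; lower means further towards the negative; at 1.0 kcal/mol or less apart, two reaction energies are too close to call; for both members the reaction energy is taken between the reactant and the product, each at its lowest located minimum, right-hand side less left-hand side.

For the reaction energy in the gas phase the calculation returns 1.5 kcal/mol for the cyclobutyl member and 4.1 kcal/mol for the chloro member, so that the cyclobutyl member lies 2.6 kcal/mol lower.

In a conductor-like polarizable continuum model of toluene the reaction energy of the cyclobutyl member is 1.2 kcal/mol and that of the chloro member 3.3 kcal/mol; the cyclobutyl member's reaction energy is the lower of the two, by 2.1 kcal/mol.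

The difference, the chloro member's reaction energy less the cyclobutyl member's, is itself a reaction energy: that of a formal exchange, the chloro member's reaction run forwards and the cyclobutyl member's run backwards.

Putting the conductor-like model of toluene in place of the gas phase shifts the cyclobutyl member's reaction energy by -0.3 kcal/mol and the chloro member's by -0.8 kcal/mol: the difference goes from +2.6 kcal/mol to +2.1 kcal/mol, a change of 0.5 kcal/mol.

For this class the count runs over 146 pairs, which draw on 120 reactions: this change of medium shifts a reaction energy by 0.4 kcal/mol and the difference within a pair by 0.5 kcal/mol, median sizes; in eight pairs out of ten the difference changes by at most 0.9 kcal/mol; for the 95 pairs that can be ranked in the gas phase, the ranking in the conductor-like model of toluene is the same in 87, reversed in none and too close to call in 8; this pair is one of the pairs counted for the class.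

For a pair of the class that was not counted, take the difference as it stands in the gas phase and use that value in the conductor-like model of toluene: eight pairs out of ten stay within 0.9 kcal/mol; the lower member stays the lower in 87 of 95 pairs that can be ranked; single reaction energies are shifted no more than differences in this class: 0.4 kcal/mol against 0.5 kcal/mol in the median; the counts compare one setting with the other and give no verdict on the continuum model.

Carried over unchanged, this pair's difference would be off by 0.5 kcal/mol, within the 0.9 kcal/mol allowed; in the gas phase as in the conductor-like model of toluene, the lower reaction energy belongs to the cyclobutyl member.

How often such an estimate holds was counted on some computed cases of the class; for further cases it may hold less often.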